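Question: for the step `C[Si](C)(C)C[C:6]1=[CH:5][CH:9]=[CH:3][C@H:8]1[SiH3:2]>>C[Si](C)(C)C[C@:6]1([SiH3:2])[CH:5]=[CH:9][CH:3]=[CH:8]1`, which bonds change, how high is the barrier, and where along the path does the transition state lie?

The reactant is a five-membered carbon ring, with C6, C5, C9, C3 and C8 in that order around it. C8 is the one saturated ring carbon: it bears the silyl group Si2 and one hydrogen of its own. On one side of C8 stands C6, which bears a trimethylsilylmethyl group and no hydrogen. On the other side stands C3, which bears one hydrogen, as do C5 and C9. The molecule holds two silicon atoms: Si2 carries three hydrogens, and the other silicon carries three methyl groups and the methylene link to C6. The ring has two double bonds, C6-C5 and C9-C3, joined through the single bond C5-C9.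

In the product Si2 stands on C6, next to the trimethylsilylmethyl group, so C6 is now the saturated ring carbon and C8 has become part of the diene. Reading across the arrow, Si2-C6 forms and Si2-C8 breaks. C8-C3 rises to a double bond, and C5-C9 rises to a double bond. C6-C5 drops to a single bond, and C9-C3 drops to a single bond. Nothing is added to the molecule or lost from it.

The step drawn here, read from left to right, is a [1,5]-sigmatropic shift of a silyl group around a cyclopentadiene ring.

The forecaster reasoned that a silicon atom carrying only hydrogens would be small, and that this should keep the barrier down. The forecaster argued that the trimethylsilylmethyl group on C6 would make the approach to that carbon harder, and that the barrier should go up for this. From these two influences the forecaster inferred a value for the barrier in electronic energy. The forecaster pictured one bridged transition state, with the silicon spanning C8 and C6. The new bond to C6 should form as the old bond to C8 breaks, and neither change should lead. The bridged geometry should lie near the midpoint of the path, so the transition state was expected to be central. A single smooth stage would run through that one transition state, with no intermediate and no hidden second event.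

Now the calculation, and with it the height of the path and the two bonds at Si2. What follows is electronic energy at B3LYP-D3(BJ)/def2-SVP in the gas phase wherever nothing else is named, with each barrier counted from the minimum at the reactant end of the path. By bond order is meant the Wiberg bond order in the IAO basis, by charge the IAO charge.

Start with Si2 and the two ring carbons C6 and C8, the atoms to watch on this path. 50% into the stretch of the path in which the bonds change, the electronic energy at B3LYP-D3(BJ)/def2-SVP in the gas phase stands at 14.2 kcal/mol above the minimum at the reactant end of the path; Si2-C6 is 2.21 Å long (bond order 0.32), Si2-C8 is 2.10 Å long (0.53).

Where is the top of the climb? The transition state comes at 56% of the stretch of the path in which the bonds change. The geometry there is the next thing to look at, again at Si2 with C6 and C8. 56% into the stretch of the path in which the bonds change, the electronic energy at B3LYP-D3(BJ)/def2-SVP in the gas phase stands at 14.9 kcal/mol above the minimum at the reactant end of the path; Si2-C6 is 2.15 Å long (bond order 0.42), Si2-C8 is 2.16 Å long (0.43). The blind forecast that the transition state would be central holds: judged by how far the bond changes have come, the transition state is central.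

The climb to this transition state comes out as a barrier of 14.9 kcal/mol in electronic energy above the minimum at the reactant end of the path at B3LYP-D3(BJ)/def2-SVP in the gas phase. Beside it stands a barrier of 13.2 kcal/mol in electronic energy above the minimum at the reactant end of the path at ωB97M-V/def2-TZVP//B3LYP-D3(BJ)/def2-SVP in the gas phase. On the height of the climb: the blind forecast of 16.0 kcal/mol for the barrier in electronic energy above the minimum at the reactant end of the path at B3LYP-D3(BJ)/def2-SVP in the gas phase lies 1.1 kcal/mol over the calculated value and counts as a hit.

How do the two bonds at Si2 run along the stretch? Si2-C6 reaches half of its change at 55% of the stretch of the path in which the bonds change. Si2-C8 reaches half of its change at 56% of that stretch. As for the sequence of these two changes, the blind forecast that the two bonds would change together along the path is left without a verdict here.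

Beyond the transition state the same atoms tell the story, so look once more at the silicon and its two ring carbons. 97% into the stretch of the path in which the bonds change, the electronic energy at B3LYP-D3(BJ)/def2-SVP in the gas phase stands at 6.7 kcal/mol above the minimum at the reactant end of the path; Si2-C6 is 1.96 Å long (bond order 0.73), Si2-C8 is 2.53 Å long (0.10). At 97% of that stretch the path is not yet at its end: the energy there lies 2.2 kcal/mol above the minimum at the product end of the path. The step as a whole carries a 4.5 kcal/mol reaction energy in electronic energy between the minima at the two ends of the path at B3LYP-D3(BJ)/def2-SVP in the gas phase.

How many stages does the path have? The blind forecast that the path would run in one stage holds: the path has a single stage.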